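`CCC[Si:4](C)(C)[N:8](C)[C:5](C)=[O:2]`

Which bonds have to be made and broken among Si4, N8, C5 and O2 in `CCC[Si:4](C)(C)[N:8](C)[C:5](C)=[O:2]>>CCC[Si:4](C)(C)[O:2]/[C:5](C)=[N:8]/C`?

The step drawn here, read from left to right, is a 1,3-shift of a silyl group from nitrogen to oxygen.

One bond has to be made and one has to be broken: Si4-O2 is the bond to form, and Si4-N8 is the bond to break. The same silicon atom is the partner in both.

What is the reactant? It is a tertiary amide with a silicon atom on its nitrogen. N8 carries three groups: a methyl group, the silicon Si4 and the carbonyl carbon C5. C5 carries a methyl group of its own and is double-bonded to O2. The acyl part of the amide is therefore an acetyl group.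

What sits on the silicon? Si4 has four neighbours in the reactant: N8, two methyl groups and a straight propyl chain, attached through its end carbon. These three carbon groups stay on Si4 on both sides of the arrow. None of the four labelled atoms carries a hydrogen, and neither molecule carries a formal charge. Reactant and product are isomers.

What is new in the product? It is a silyl imidate. Si4 is now bonded to O2 and has its fourth neighbour there, while N8-C5 rises to a double bond and C5-O2 drops to a single bond. O2 now bears Si4 and C5, and N8 bears C5 and its methyl group.

Counted from the reactant at its lowest located minimum; in this class one molecule passes through the saddle point; all at B3LYP-D3(BJ)/def2-SVP in the gas phase, the geometries and harmonic frequencies too. Vibrations keep half a quantum each even at absolute zero: the zero-point energy; its change on the way to the saddle point goes into the barrier. This reaction's barrier: 18.5 kcal/mol in electronic energy, 17.7 kcal/mol with zero-point energy; the correction is -0.8 kcal/mol. Over 104 counted reactions of the class: a median of -0.5 kcal/mol, -0.8 kcal/mol to -0.3 kcal/mol for four in five. Among these reactions a correction of -0.5 kcal/mol brought the electronic barrier to the one with zero-point energy, within a margin of 0.3 kcal/mol, in at least four cases in five. 18.5 kcal/mol less 0.5 kcal/mol leaves 18.0 kcal/mol; computed: 17.7 kcal/mol; the gap, 0.3 kcal/mol, lies inside the margin.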